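Take the bonds you have to make and break in `C[C@H:3]([NH:6]N)[CH2:7][O:1]N>>C[C@@H:3]([O:1]N)[CH2:7][NH:6]N`: C7-N6 and C3-O1 form, C7-O1 and C3-N6 break. A carbon-nitrogen bond forms, a carbon-oxygen bond forms, a carbon-nitrogen bond breaks and a carbon-oxygen bond breaks: this pattern the step shares with the other members of its class, steps that start from one molecule, all from two public data sets, all recomputed alike. The class takes in which changing bonds share an atom and leaves out all else in a structure; in size the members go up to 10 non-hydrogen atoms. What are you looking at on the left of the arrow? You have an open chain of three carbons, with no ring anywhere in it. C3 is the middle carbon: it bears a methyl group, one hydrogen and N6, and it is joined to the methylene carbon C7. It is also a stereocentre. What hangs on N6? One hydrogen and a terminal amino group, a nitrogen-nitrogen link on C3. And on C7? Two hydrogens and O1, and O1 carries a terminal amino group of its own, with the oxygen standing between C7 and a nitrogen. Does anything come in from outside? No: one molecule goes to one molecule of the same formula. What is new on the right of the arrow? C3 now bears O1 with its amino group, and C7 now bears N6 with its amino group. How do the reacting atoms stand at the saddle point? C3, N6, C7 and O1 form a ring of four atoms there. Both barriers are electronic energies in the gas phase, counted from the minimum at the reactant end of the path, on geometries from B3LYP-D3(BJ)/def2-SVP. The barrier of this step: 84.0 kcal/mol at B3LYP-D3(BJ)/def2-SVP; 85.1 kcal/mol at ωB97M-V/def2-TZVP; the move, +1.1 kcal/mol. For that change the class's median is +1.4 kcal/mol over 107 steps computed alike; eight of ten lie between -1.9 kcal/mol and +6.9 kcal/mol; this step lies inside that span. A median move of +1.4 kcal/mol is less than the scatter around it: the allowance counts for more than the median; for a next step of this class computed alike, add the class's median to its barrier at B3LYP-D3(BJ)/def2-SVP and allow 5.5 kcal/mol either way for the barrier at ωB97M-V/def2-TZVP: it held in eight of ten or more of these steps. Left as it stands, this step's 84.0 kcal/mol at B3LYP-D3(BJ)/def2-SVP lies 1.1 kcal/mol from its barrier at ωB97M-V/def2-TZVP; with the median added the sum reads 85.4 kcal/mol and misses by 0.3 kcal/mol: within the allowance. The 107 steps counted include this step.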